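Which bonds change in this step, and what sits at its reacting atoms? In the drawing `C[C:6]1=[C:9](C)[C@H:7](c2ccoc2)[C:4]1=O>>C[C:6](/[C:9](C)=[CH:7]\c1ccoc1)=[C:4]=O`, one methyl group sits on C6 and another on C9, a furan ring and one hydrogen sit on C7, and an oxygen sits on C4. The step drawn here, read from left to right, is an electrocyclic ring opening of a cyclobutenone to a vinylketene. The reactant is a four-membered ring of C4, C6, C9 and C7, with its ketone at C4 and its double bond at C6-C9. C7 is the stereocentre of that ring, bonded to C4 and to C9, and the furan ring hangs from it through a ring carbon that has no bond to the furan oxygen. The product is an open chain whose one ring is the furan. One end of that chain is the ketene, made up of the oxygen, C4 and C6, and the other end is C7, now an alkene carbon and a stereocentre no longer. C4-C7 breaks, which opens the four-membered ring. C4 ends with two double bonds, one to its oxygen and one to C6, as C4-C6 rises to a double bond. C9-C7 rises to a double bond as well. C6-C9 drops to a single bond, and this bond links the ketene to the alkene in the product. By reaction energy is meant the difference between the minima at the two ends of the path; the two levels differ in how the energy is computed, not in the structures: the geometries are those of B3LYP-D3(BJ)/def2-SVP; the comparison is of electronic energies in the gas phase. At B3LYP-D3(BJ)/def2-SVP this step's reaction energy is 3.5 kcal/mol; at B3LYP-D3(BJ)/def2-TZVP it is 1.5 kcal/mol, a shift of -2.0 kcal/mol. Over 127 counted steps of this class, the median shift is -1.7 kcal/mol, with eight of ten between -2.2 kcal/mol and -1.0 kcal/mol; among those counted, this step lies inside that span. On a further step of the class, take 1.7 kcal/mol off the value at B3LYP-D3(BJ)/def2-SVP, and the result estimates that step's reaction energy at B3LYP-D3(BJ)/def2-TZVP; 0.7 kcal/mol is the margin, as far as that span reaches from the median; that margin is on the change of level alone. On this step: 3.5 kcal/mol less 1.7 kcal/mol gives 1.8 kcal/mol; the value computed at B3LYP-D3(BJ)/def2-TZVP is 1.5 kcal/mol; the difference, 0.3 kcal/mol, is inside the margin.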